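`[cH:9]1[cH:1][n:7][n:6][cH:10][n:3]1.O=C(c1ccco1)[CH:4]=[CH2:11]`

Notes to self on the triazine and vinyl ketone step. Look at the substituents on the reacting atoms. On the alkene, C4 carries the carbonyl group, and the far side of that carbonyl is a furan ring, joined through the ring carbon next to the furan oxygen. C11 is a bare methylene end, with two hydrogens and nothing else. On the ring, C1 and C10 each carry one hydrogen and no substituent, so their neighbours are all ring atoms: C1 has N7 and C9, while C10 has N6 and N3. The whole reaction as drawn: `[cH:9]1[cH:1][n:7][n:6][cH:10][n:3]1.O=C(c1ccco1)[CH:4]=[CH2:11]>>O=C(c1ccco1)[C@@H:4]1[C@H:1]2[CH:9]=[N:3][C@H:10]([N:6]=[N:7]2)[CH2:11]1`.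

The triazine `[cH:9]1[cH:1][n:7][n:6][cH:10][n:3]1` is a six-membered ring of three carbons and three nitrogens, with N6 and N7 adjacent and N3 alone between C9 and C10. The vinyl ketone `[CH2:11]=[CH:4]C(=O)c1ccco1` brings its two alkene carbons to that ring. Now read across to the product `O=C(c1ccco1)[C@H:4]1[CH2:11][C@@H:10]2[N:3]=[CH:9][C@H:1]1[N:7]=[N:6]2`. Two bonds form, C1-C4 and C10-C11, so the alkene has added across the two ring carbons that stand opposite each other. The carbon bearing the carbonyl group ends up on C1, the ring carbon bonded to N7 and C9. The methylene end ends up on C10, the ring carbon between N3 and N6. The product is a bicycle with C1 and C10 as bridgeheads and three two-atom bridges between them: C9 with N3, N7 with N6, and C4 with C11. As drawn, C4, C1 and C10 are stereocentres. Nothing leaves in this step, and every atom of both reactants stands in the product. So how high is the saddle point on the way there?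

Energies are electronic, at B3LYP-D3(BJ)/def2-SVP; the barrier is counted from the complex of the two partners; each number in a solvent rests on single points at the gas-phase geometries and is set against the gas phase; 0.5 kcal/mol or less counts as about the same. For this addition the calculation gives a barrier of 22.0 kcal/mol in the gas phase. In acetonitrile the conductor-like model lowers the barrier by 0.6 kcal/mol and SMD raises it by 0.1 kcal/mol: the second counts as about the same as in the gas phase. In toluene the conductor-like model lowers the barrier by 0.3 kcal/mol and SMD raises it by 0.8 kcal/mol: the first counts as about the same as in the gas phase. Acetonitrile and toluene leave the barrier about where the other does, 0.3 kcal/mol apart, both in the conductor-like model. Charges are IAO charges. The labelled atoms are C1, C9, N3, C10, N6 and N7 of the triazine ring and C4 and C11 of the vinyl group; at them C1-C4 and C10-C11 form, N7-N6 and C9-N3 rise to double bonds, and C1-N7, N6-C10, C9-C1, C10-N3 and C4-C11 drop to single bonds. Signs aside, the labelled atoms bear about as much charge at the transition state as at the reactant end of the path. Of every 100 steps computed alike whose labelled atoms bear about as much charge, signs aside, at the transition state, acetonitrile in the conductor-like model lowers the barrier in 54, leaves it about the same in 33 and raises it in 13: this step is one of the 54 with the lower barrier; in SMD acetonitrile leaves this step's barrier about the same.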